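`CO[C@@H:1]1[C:5](=O)[CH:6]=[C:2]1c1ccc(C#N)cc1`

Both paths start from a four-membered ring and open the same bond of it. The ring holds four carbons: C1, C5, C6 and C2. Reading round it, C1 is bonded to C5 and to C2, C5 to C6, and C6 to C2. C5 is the ketone carbon, C1 carries the methoxy group and one hydrogen, C2 carries the cyanophenyl group, and C6 carries one hydrogen and shares the ring's double bond with C2. The change is drawn in `CO[C@@H:1]1[C:5](=O)[CH:6]=[C:2]1c1ccc(C#N)cc1>>CO/[CH:1]=[C:2](\c1ccc(C#N)cc1)[CH:6]=[C:5]=O`.

C5-C1 breaks, and no bond forms between atoms that were apart. In the same step C5-C6 rises to a double bond, C2-C1 rises to a double bond and C6-C2 drops to a single bond. The ring has become an open chain that runs C1, C2, C6, C5 and ends in the oxygen on C5, with C5 now doubly bonded to both neighbours, a ketene unit. The methoxy group stays on C1 and the cyanophenyl group stays on C2.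

The fork lies in the new alkene. The Z-alkene path leads to `CO/[CH:1]=[C:2](/[CH:6]=[C:5]=O)c1ccc(C#N)cc1` and the E-alkene path leads to `CO/[CH:1]=[C:2](\[CH:6]=[C:5]=O)c1ccc(C#N)cc1`. These two chains have one constitution and differ only in the arrangement about the C2-C1 double bond. The E-alkene path carries the same labels, as `CO[C@H:1]1[C:5](=O)[CH:6]=[C:2]1c1ccc(C#N)cc1>>CO/[CH:1]=[C:2](/c1ccc(C#N)cc1)[CH:6]=[C:5]=O` shows, with the stereocentre at C1 drawn in mirror image, though the hand drawn is arbitrary and either enantiomer can take either path. The bonds that change are thus the same, and the paths go by the names of their alkenes.

Three questions stand open. Where along its path does each transition state fall? How high does each one lie? And what separates the two saddle points, and the two open chains?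

The progress of the ring opening comes into view at the saddle points, and for that progress by bond order is meant the Wiberg bond order in the IAO basis, at B3LYP-D3(BJ)/def2-SVP. Along the reaction coordinate, the transition state is central in both paths.

The next question is the height of these two saddle points. Unless something else is named, an energy here is an electronic energy at ωB97M-V/def2-TZVP on geometries from B3LYP-D3(BJ)/def2-SVP in the gas phase, and a barrier is counted from the reactant at its lowest located minimum. On that footing, from the E-alkene path to the Z-alkene path the barrier in electronic energy above the reactant at its lowest located minimum at ωB97M-V/def2-TZVP//B3LYP-D3(BJ)/def2-SVP in the gas phase goes down by 11.8 kcal/mol, from 37.0 kcal/mol to 25.2 kcal/mol. With both barriers in place, the Z-alkene path is favoured over the E-alkene path, of the paths computed.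

What sets the two transition states apart? The bond that breaks is the place to look at the saddle-point geometries. For this bond, the two paths are about the same in the C5-C1 distance and the share of its change in bond order that C5-C1 has made, all at the transition state.

Next come the far ends of the two paths, the open chains with their two alkenes. For these, the reaction energy in electronic energy between the reactant and the product, each at its lowest located minimum at ωB97M-V/def2-TZVP//B3LYP-D3(BJ)/def2-SVP in the gas phase on the E-alkene path, -2.8 kcal/mol, is lower than that on the Z-alkene path, -0.1 kcal/mol.

A last look goes to the barriers at the level that supplied the geometries. There, the barrier in electronic energy above the reactant at its lowest located minimum at B3LYP-D3(BJ)/def2-SVP in the gas phase on the E-alkene path, 32.8 kcal/mol, is higher than that on the Z-alkene path, 21.4 kcal/mol.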